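Start with what you can read off the drawing: `FC=[C:4]=[O:7].O=[C:8]=[CH:5]C(F)(F)F>>O=[C:8]1[O:7]/[C:4](=C/F)[C@@H:5]1C(F)(F)F`. What sits on the reacting atoms? In the left-hand molecule, C4 carries O7 through a double bond and is also doubly bonded to a carbon bearing a fluorine atom. In the right-hand molecule, C8 is doubly bonded to its own oxygen and to C5, and C5 carries a hydrogen and the trifluoromethyl group. Now compare the two sides of the arrow. Which bonds have to change? Two bonds form: C5-C4 forms and C8-O7 forms. C5-C8 drops to a single bond, and C4-O7 drops to a single bond. The product holds a four-membered ring of C4, C5, C8 and O7, and outside that ring C4 keeps its double bond to the fluorine-bearing carbon.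

As drawn, from left to right, this step is a [2+2] cycloaddition of two ketenes to a 4-alkylidene beta-lactone (the diketene type).

The saddle point and the minima on both sides were optimised at B3LYP-D3(BJ)/def2-SVP. Every other level you meet here is a single point on those structures. So you have two questions to put. How high is the barrier at the level of the optimisation, and what number does each of the other levels give?

Barriers are counted from the separated molecules; unless something else is named they are given in electronic energy, in the gas phase, at B3LYP-D3(BJ)/def2-SVP. For this step the calculation gives a barrier in electronic energy above the separated molecules at B3LYP-D3(BJ)/def2-SVP in the gas phase that comes to 15.1 kcal/mol. The whole step comes out with a reaction energy in electronic energy between the separate, relaxed molecules of the two sides at B3LYP-D3(BJ)/def2-SVP in the gas phase that comes to -38.3 kcal/mol.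

Which level do you take next? Begin with the one that leaves off the dispersion term. Its single point yields a barrier in electronic energy above the separated molecules at B3LYP/def2-SVP//B3LYP-D3(BJ)/def2-SVP in the gas phase that comes to 20.0 kcal/mol. For the whole step you get a reaction energy in electronic energy between the separate, relaxed molecules of the two sides at B3LYP/def2-SVP//B3LYP-D3(BJ)/def2-SVP in the gas phase that comes to -34.3 kcal/mol. At B3LYP-D3(BJ)/def2-SVP, in electronic energy, the D3(BJ) dispersion term lowers the barrier, counted from the separated molecules, by 5.0 kcal/mol.

Now keep the basis set and change the functional. Here you find a barrier in electronic energy above the separated molecules at PBE0-D3(BJ)/def2-SVP//B3LYP-D3(BJ)/def2-SVP in the gas phase that comes to 12.3 kcal/mol. The step as a whole has a reaction energy in electronic energy between the separate, relaxed molecules of the two sides at PBE0-D3(BJ)/def2-SVP//B3LYP-D3(BJ)/def2-SVP in the gas phase that comes to -46.2 kcal/mol. Going from B3LYP-D3(BJ)/def2-SVP to PBE0-D3(BJ)/def2-SVP//B3LYP-D3(BJ)/def2-SVP, in electronic energy in the gas phase, lowers the barrier, counted from the separated molecules, by 2.8 kcal/mol.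

The same basis set stands behind the next level. What does that level say? Its single point delivers a barrier in electronic energy above the separated molecules at ωB97X-D/def2-SVP//B3LYP-D3(BJ)/def2-SVP in the gas phase that comes to 17.0 kcal/mol. Alongside it stands a reaction energy in electronic energy between the separate, relaxed molecules of the two sides at ωB97X-D/def2-SVP//B3LYP-D3(BJ)/def2-SVP in the gas phase that comes to -43.5 kcal/mol. Going from B3LYP-D3(BJ)/def2-SVP to ωB97X-D/def2-SVP//B3LYP-D3(BJ)/def2-SVP, in electronic energy in the gas phase, raises the barrier, counted from the separated molecules, by 1.9 kcal/mol.

That leaves one functional with two basis sets. Take the first of them. You read a barrier in electronic energy above the separated molecules at M06-2X/6-31G(d)//B3LYP-D3(BJ)/def2-SVP in the gas phase that comes to 14.5 kcal/mol. With it goes a reaction energy in electronic energy between the separate, relaxed molecules of the two sides at M06-2X/6-31G(d)//B3LYP-D3(BJ)/def2-SVP in the gas phase that comes to -43.6 kcal/mol. Going from B3LYP-D3(BJ)/def2-SVP to M06-2X/6-31G(d)//B3LYP-D3(BJ)/def2-SVP, in electronic energy in the gas phase, moves the barrier, counted from the separated molecules, by 0.6 kcal/mol, which counts as about the same.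

And the other basis set? The single point there brings a barrier in electronic energy above the separated molecules at M06-2X/6-311+G(d,p)//B3LYP-D3(BJ)/def2-SVP in the gas phase that comes to 18.0 kcal/mol. For the whole step it brings a reaction energy in electronic energy between the separate, relaxed molecules of the two sides at M06-2X/6-311+G(d,p)//B3LYP-D3(BJ)/def2-SVP in the gas phase that comes to -35.6 kcal/mol. Going from B3LYP-D3(BJ)/def2-SVP to M06-2X/6-311+G(d,p)//B3LYP-D3(BJ)/def2-SVP, in electronic energy in the gas phase, raises the barrier, counted from the separated molecules, by 3.0 kcal/mol.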